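`CS[c:7]1o[cH:1][cH:4][cH:5]1.C/[CH:6]=[CH:3]/C#N`

The group on C7 is the one thing that varies here, and four groups are tried on it: methylthio in `CSc1ccco1`, chloro in `Clc1ccco1`, methoxy in `COc1ccco1` and bromo in `Brc1ccco1`. Every one of these dienes meets the same partner, `C/C=C/C#N`. Before anything can be compared, what do the four reactions share? Written out for the methylthio member, the reaction is `CS[c:7]1o[cH:1][cH:4][cH:5]1.C/[CH:6]=[CH:3]/C#N>>CS[C@@:7]12O[C@@H:1]([CH:4]=[CH:5]1)[C@H:6](C)[C@H:3]2C#N`.

Each diene is a five-membered ring of four carbons and one oxygen, and the labels run the same way in all four. C7 and C1 are the two ring carbons bonded to the oxygen. C5 stands next to C7, C4 stands next to C1, and C5 and C4 are bonded to each other. In the partner, C6 carries the methyl group, C3 carries the cyano group, and the two share a double bond.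

Which bonds have to form? Two: C7-C3 and C1-C6. No bond breaks as drawn. C3-C6 drops to a single bond, C7-C5 and C4-C1 drop to single bonds, and C5-C4 rises to a double bond. At the transition state the reacting atoms form a ring of six atoms: C7, C5, C4, C1, C6 and C3. The oxygen stays bonded to C7 and C1 and bridges them in the product, drawn here for the methylthio member as `CS[C@:7]12[CH:5]=[CH:4][C@H:1](O1)[C@H:6](C)[C@H:3]2C#N`. In that product C7 is bonded to the group, the oxygen, C5 and C3.

Where does the variation sit relative to all this? Directly on a reacting atom. C7 is one end of the new bond C7-C3, and the group is attached to it. C1, the other reacting end of the diene, carries a hydrogen in all four members. As drawn, the groups fall into two pairs. In the methylthio and methoxy members the atom on C7 carries a methyl group, sulfur in one and oxygen in the other. In the chloro and bromo members a single halogen atom stands on C7.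

That leaves two open questions. How high is the barrier for each member, and do the two pairs stay pairs once numbers arrive? Any height needs a stated convention: energies are given in electronic energy at ωB97M-V/def2-TZVP//B3LYP-D3(BJ)/def2-SVP in the gas phase, unless something else is named, and a barrier is counted from the separated molecules.

Take one member from each pair. In the calculation, the barrier in electronic energy above the separated molecules at ωB97M-V/def2-TZVP//B3LYP-D3(BJ)/def2-SVP in the gas phase for the methylthio member, 19.7 kcal/mol, and that for the chloro member, 20.6 kcal/mol, are about the same. The remaining two stand side by side as well: the barrier in electronic energy above the separated molecules at ωB97M-V/def2-TZVP//B3LYP-D3(BJ)/def2-SVP in the gas phase for the bromo member, 20.8 kcal/mol, is higher than that for the methoxy member, 17.7 kcal/mol. How wide is the whole window? The calculation gives a range of 3.1 kcal/mol between the lowest and the highest value of the barrier in electronic energy above the separated molecules at ωB97M-V/def2-TZVP//B3LYP-D3(BJ)/def2-SVP in the gas phase in the series. Is that window tied to one method? Next to it stands a range of 3.3 kcal/mol between the lowest and the highest value of the barrier in electronic energy above the separated molecules at B3LYP-D3(BJ)/def2-SVP in the gas phase in the series.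

One barrier per member is still a bare number. Each further quantity has to be asked about separately, one at a time. What about the energy of the whole step? Here are the reaction energies, member by member: in rising order of the reaction energy in electronic energy between the separate, relaxed molecules of the two sides at ωB97M-V/def2-TZVP//B3LYP-D3(BJ)/def2-SVP in the gas phase: the methoxy member, -16.6 kcal/mol; the chloro member, -15.3 kcal/mol, and the bromo member, -15.2 kcal/mol, and the methylthio member, -14.5 kcal/mol, about the same.

The next thing to know is what the saddle point itself looks like, and any talk of how far a bond has come needs a yardstick: bond orders are Wiberg bond orders in the IAO basis, at B3LYP-D3(BJ)/def2-SVP. Where on the path does the saddle point stand, nearer the reactants, nearer the product, or between them? The transition state is central in all four members.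

How far have the two forming bonds come, counted as a pair? On average the two forming bonds stand at 45% of their change in bond order at the transition state of the methylthio member; on average the two forming bonds stand at 45% of their change in bond order at the transition state of the chloro member. For the remaining two, on average the two forming bonds stand at 43% of their change in bond order at the transition state of the methoxy member; on average the two forming bonds stand at 45% of their change in bond order at the transition state of the bromo member.

An average can hide an uneven pair, and that has to be checked as well. How evenly do the two bonds change? In rising order of the synchronicity at the transition state: the methoxy member, 0.64, and the methylthio member, 0.67, about the same; the bromo member, 0.80, and the chloro member, 0.80, about the same.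

Which of the two new bonds has come further in the methylthio member? C1-C6 is further along than C7-C3 at the transition state of the methylthio member. And in the methoxy member? At the transition state of the methoxy member, C1-C6 is further along than C7-C3.

That leaves the distances themselves, which can be asked about bond by bond. Start with the new bond at C7, the atom that bears the group. In rising order of the length of C7-C3 at the transition state: the chloro member, 2.27 Å, and the bromo member, 2.28 Å, about the same; the methylthio member, 2.39 Å, and the methoxy member, 2.40 Å, about the same. Among the four members, in every pair that differs in both, the lower barrier in electronic energy above the separated molecules at ωB97M-V/def2-TZVP//B3LYP-D3(BJ)/def2-SVP in the gas phase goes with the longer C7-C3 distance at the transition state; in one further pair the barrier differs though that distance does not. Now C1-C6, the new bond at the diene end that carries a hydrogen. In rising order of the length of C1-C6 at the transition state: the methylthio member, 1.91 Å, and the methoxy member, 1.92 Å, about the same; the bromo member, 2.00 Å, and the chloro member, 2.00 Å, about the same. Among the four members, in every pair that differs in both, the lower barrier in electronic energy above the separated molecules at ωB97M-V/def2-TZVP//B3LYP-D3(BJ)/def2-SVP in the gas phase goes with the shorter C1-C6 distance at the transition state; in one further pair the barrier differs though that distance does not.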